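Which groups sit on or next to the reacting atoms of `N#C/[CH:1]=[CH:4]/[CH:7]=[CH2:2].c1csc([CH:3]=[O:9])c1>>N#C[C@@H:1]1[CH:4]=[CH:7][CH2:2][O:9][C@H:3]1c1cccs1`? C1 carries a cyano group, and C3 carries a thiophene ring, joined through the ring carbon beside sulfur. C2 is a methylene end, with two hydrogens and no substituent. O9 is bonded to C3 alone.

As drawn, from left to right, this step is a hetero-Diels-Alder reaction of a diene with a heterodienophile.

What are the two molecules on the left? The diene `[CH2:2]=[CH:7]/[CH:4]=[CH:1]/C#N` is a nitrile: an open chain C1, C4, C7, C2, with double bonds at C1-C4 and C7-C2 and the single bond C4-C7 between them. The heterodienophile `[O:9]=[CH:3]c1cccs1` is an aldehyde of thiophene, and its reacting unit is the double bond C3-O9. C3 also bears one hydrogen.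

Which bonds are new on the right? C1-C3 forms, and C2-O9 forms. No bond is lost outright.

What becomes of the double bonds? C1-C4 drops to a single bond. C7-C2 drops to a single bond. C3-O9 drops to a single bond. C4-C7 rises to a double bond.

What is the product? The molecule `N#C[C@@H:1]1[CH:4]=[CH:7][CH2:2][O:9][C@H:3]1c1cccs1` is a dihydropyran, with one ring of six atoms: five carbons and one oxygen. O9 is now an ether oxygen between C2 and C3. C1 and C3 are stereocentres, each drawn with a defined configuration.

The energies are electronic, in the gas phase; one set of geometries, optimised at B3LYP-D3(BJ)/def2-SVP, serves both levels; a reaction energy is the difference between the separate, relaxed molecules of the two sides.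

From B3LYP/def2-SVP to B3LYP-D3(BJ)/def2-SVP this step's reaction energy goes from -7.9 kcal/mol to -16.0 kcal/mol; the shift is -8.1 kcal/mol.

In this class, with 648 steps counted, the shift has its median at -6.7 kcal/mol; -8.3 kcal/mol to -5.1 kcal/mol holds eight of ten; this step is among those counted and lies inside that span.

For a further step of this class, the reaction energy at B3LYP-D3(BJ)/def2-SVP is estimated as the one at B3LYP/def2-SVP less 6.7 kcal/mol, allowing 1.6 kcal/mol (how far the span above reaches from its median); the margin tells how well the one level can stand in for the other in this class, not how accurate either is.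

This step by the rule: -7.9 kcal/mol less 6.7 kcal/mol comes to -14.6 kcal/mol; at B3LYP-D3(BJ)/def2-SVP the calculation gives -16.0 kcal/mol, a gap of 1.4 kcal/mol, inside the margin.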